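What changes in `c1cc(-c2ncco2)c[c:4]([N+:3]#[C-:9])c1>>c1cc(-c2ncco2)c[c:4]([C:9]#[N:3])c1`, and what does the barrier of this step come to in two kinds of calculation?

C4-C9 has to be made and C4-N3 has to be broken. The step drawn here, read from left to right, is a rearrangement of an isocyanide to a nitrile.

The reactant is a benzene ring with two substituents, which stand meta to each other on the six-membered ring. One substituent is an oxazole, a five-membered ring of three carbons, one nitrogen and one oxygen. It is joined to the benzene ring through its carbon between the nitrogen and the oxygen. The other substituent is the isocyanide group, which stands on the ring carbon C4. Within that group C4 is bonded to N3, and N3 is joined to C9 by a triple bond. As drawn, N3 carries a formal positive charge and C9 a formal negative charge, and C9 is the terminal atom, bonded to N3 alone. The reacting atoms are these three: C4, N3 and C9. The two ring neighbours of C4 stay bonded to it on both sides of the arrow, and the oxazole stands unchanged on its carbon of the benzene ring. Neither ring opens or closes, and reactant and product hold the same atoms: one molecule goes in and one comes out. The triple bond between N3 and C9 is drawn on both sides of the arrow. In the product, the new bond C4-C9 ties the ring to carbon, N3 is now the terminal atom, bonded to C9 alone, and the formal charges are gone.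

The geometries come from B3LYP-D3(BJ)/def2-SVP; the barriers, electronic energies in the gas phase, count from the reactant at its lowest located minimum. This step's barrier is 42.2 kcal/mol at B3LYP-D3(BJ)/def2-SVP and 37.2 kcal/mol at ωB97M-V/def2-TZVP: it moves by -5.0 kcal/mol. In its class, 192 steps computed alike, the same change comes to -5.0 kcal/mol in the median and to between -5.7 kcal/mol and -4.8 kcal/mol in eight of ten: this step lies inside that span. The barrier at B3LYP-D3(BJ)/def2-SVP with the class's median added came within 0.7 kcal/mol of the barrier at ωB97M-V/def2-TZVP in eight of ten or more of these steps: allow for as much on a next step of the class. For this step too the sum came within the allowance: 37.2 kcal/mol, 0.0 kcal/mol from its barrier at ωB97M-V/def2-TZVP.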